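Look at what sits on the reacting atoms as drawn, and keep this reaction in front of you: `C/[N:4]=[CH:5]/[C:8](F)=[N+:7]=[N-:2]>>C[n:4]1[cH:5][c:8](F)[n:7][n:2]1`. The step drawn here, read from left to right, is a ring closure of an alpha-diazoimine to a 1,2,3-triazole.

What do you see along the chain? Begin at the left end. A methyl group sits on N4. Its neighbour C5 carries one hydrogen, and beyond that only its two chain partners, N4 and C8. C8 bears the fluorine atom, the one substituent on the diazo carbon. N7 and N2 carry no group at all: N7 has the formal plus charge, N2 the formal minus charge, and N2 is the open terminus of the chain.

What is the molecule on the left, then? It is an open chain of reacting atoms in the order N4, C5, C8, N7, N2, with the imine at one end and the diazo group at the other, and C5-C8 is the link between them. And on the right? The product is the triazole, a five-membered ring of three nitrogens and two carbons, drawn with no formal charges.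

Which bond forms? N4-N2 forms, and it is the one new bond of the step: the two ends of the chain meet. No bond breaks as drawn, and no group moves. The methyl group stays on N4, the hydrogen stays on C5, and the fluorine stays on C8.

What else changes? Write the ring with alternating bonds and you can read it off. C5-C8, drawn single on the left, rises to a double bond. N4-C5 and C8-N7, drawn double on the left, each drop to a single bond. N7-N2 remains a ring bond between two neighbouring nitrogens. N4 ends with three neighbours: the methyl carbon, C5 and N2. N2 starts with one neighbour, N7, and ends with two, N7 and N4.

There is one molecule on each side, so the ring closes within a single chain. Where on its path, then, does the saddle point of this step lie? How far has N4-N2 come there, and where does that stand among steps of its class?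

A bond's progress is the share made of its change in Wiberg bond order from end to end of the path; the energies, electronic, in the gas phase, at B3LYP-D3(BJ)/def2-SVP, count from the minimum at the reactant end of the path. The barrier comes to 6.0 kcal/mol, the reaction energy to -32.1 kcal/mol. The saddle point in numbers: N4-N2 2.41 Å (bond order 0.28). 16%: so far the forming bond has come at the saddle point; over 54 steps of the class, computed alike, the median is 20%, and the middle eight tenths run from 16% to 23%: this step lies at the lower edge of that span. Up to a reaction energy of -22.4 kcal/mol, their median, these steps make up the more downhill half, with saddle points at a median of 19%; the other half at 21%: in this class the bonds have come less far at the saddle points of the more downhill steps; this step is of the more downhill half. Over 87 classes computed alike the classes' saddle points lie at a median of 27% in the most downhill third of the classes, by their median reaction energies (-107.9 kcal/mol to -31.5 kcal/mol), of 39% in the middle third and of 51% in the third at the uphill end (-9.5 kcal/mol to +39.7 kcal/mol); this step's class, at -22.4 kcal/mol, stands in the middle third; for related steps textbooks know this direction, the more downhill the earlier the saddle point, as the Hammond postulate.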